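Which groups sit on the reacting atoms? In the drawing, `[NH:8]=[NH+:3][NH-:9].COC(=O)[CH:2]=[CH2:4]>>COC(=O)[C@@H:2]1[NH:9][NH:3][NH:8][CH2:4]1`, the ester group sits on C2 of the alkene, C4 is a methylene end, and each of the three nitrogens, N8, N3 and N9, carries one hydrogen. The step drawn here, read from left to right, is a 1,3-dipolar cycloaddition of an azimine to an alkene. Where do the charges stand? You find the positive charge on N3, the middle nitrogen, and the negative charge on N9, while N8 is joined to N3 by a double bond. Which bonds change? N8-C4 and N9-C2 are the two new bonds, N8-N3 drops to a single bond, and C4-C2 drops to a single bond. What is new in the product? You now have a ring of five atoms, three nitrogens in a row and two carbons, with no formal charge left, and C2 is a stereocentre.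

In this class two molecules meet at the saddle point; its barriers here are measured from the separated molecules, at B3LYP-D3(BJ)/def2-SVP, gas phase, on that level's own geometries and harmonic frequencies. The path computed for this step runs through the exo saddle point. At absolute zero the vibrations still hold energy, the zero-point energy; its change up to the saddle point corrects the electronic barrier. This step's barrier goes from 5.4 kcal/mol in electronic energy to 7.4 kcal/mol with zero-point energy: by +2.0 kcal/mol. Among 198 steps of this class the correction runs from +1.2 kcal/mol to +2.0 kcal/mol in four cases of five, with +1.6 kcal/mol as its median; the step told here lies at the upper end of that range. A margin of 0.4 kcal/mol around the electronic barrier plus 1.6 kcal/mol took in at least four in five of these steps: keep it for a further step. Tried on this step: 5.4 kcal/mol and 1.6 kcal/mol add up to 7.0 kcal/mol; the calculation gives 7.4 kcal/mol: 0.4 kcal/mol off, inside the margin.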